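What does replacing the fluoro group of the aldehyde by a difluoromethyl group do to the barrier and the transition state of the cycloaddition `C[C:4]1=[CH:2]C[CH:8]=[CH:9]1.FC(F)C[CH:3]=[O:5]>>C[C:4]1=[CH:9][C@@H:8]2C[C@H:2]1[O:5][C@H:3]2CC(F)F`?

The diene `C[C:4]1=[CH:2]C[CH:8]=[CH:9]1` carries a methyl group on C4, next to its terminus C2, and hydrogen alone on its other terminus, C8. The aldehyde carbon C3 bears a methylene group in both partners. In the fluoro member, `[O:5]=[CH:3]CF`, that methylene carbon holds one fluorine; in the difluoromethyl member, `[O:5]=[CH:3]CC(F)F`, it holds a difluoromethyl group. The change sits next to C3, an atom that gains a bond. C8-C3 and C2-O5 form; C3-O5, C2-C4 and C8-C9 drop to single bonds, and C4-C9 rises to a double bond.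

From the structures the forecaster reasoned, mistakenly, that two fluorines would draw more electron density out of the carbonyl than one; here they sit a carbon further away than the single fluorine and pull on the carbonyl less. On the forecaster's premise, the extra pull should lower the empty orbital of the carbonyl and should make C3 and O5 more receptive to the diene. The forecaster expected the difluoromethyl member to have the lower barrier, and it guessed the size of the gap as well.

The level is ωB97M-V/def2-TZVP//B3LYP-D3(BJ)/def2-SVP in the gas phase, the energies are given in electronic energy and a barrier is counted from the separated molecules, unless something else is named. The members are compared by their exo transition states, and the endo ones are left out. On the direction of the effect, the blind forecast that the difluoromethyl member would have the lower barrier does not hold: the barrier in electronic energy above the separated molecules at ωB97M-V/def2-TZVP//B3LYP-D3(BJ)/def2-SVP in the gas phase for the fluoro member, 18.3 kcal/mol, is lower than that for the difluoromethyl member, 19.6 kcal/mol. The blind forecast of 1.2 kcal/mol for the gap by which the difluoromethyl member would lie below the other, both barriers taken in electronic energy above the separated molecules at ωB97M-V/def2-TZVP//B3LYP-D3(BJ)/def2-SVP in the gas phase, came out 2.5 kcal/mol too large. In the calculation, the barrier in electronic energy above the separated molecules at ωB97M-V/def2-TZVP//B3LYP-D3(BJ)/def2-SVP in the gas phase of the difluoromethyl member lies 1.3 kcal/mol above that of the fluoro member.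

Now to each transition state. The change stands next to C3. The bond to ask about next is C8-C3, then C2-O5, and then the charges on the four atoms that gain a bond. By bond order is meant the Wiberg bond order in the IAO basis, by charge the IAO charge, at B3LYP-D3(BJ)/def2-SVP. In the optimised structures, the two members are about the same in the C8-C3 distance, the C2-O5 distance, the charge on C8, the charge on C2, the charge on C3 and the charge on O5, all at the transition state.

How evenly do the two new bonds change within each member? At the transition state of the difluoromethyl member, C8-C3 is further along than C2-O5, and at the transition state of the fluoro member, C8-C3 is further along than C2-O5. As for the position on the path, the transition state is central in both members.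

At the end of the step stand the bicyclic products `CC1=C[C@@H]2C[C@H]1O[C@H]2CC(F)F` and `CC1=C[C@@H]2C[C@H]1O[C@H]2CF`. For these two, the reaction energy in electronic energy between the separate, relaxed molecules of the two sides at ωB97M-V/def2-TZVP//B3LYP-D3(BJ)/def2-SVP in the gas phase for the fluoro member, -14.9 kcal/mol, and that for the difluoromethyl member, -15.0 kcal/mol, are about the same. A second pair of barriers remains to be read: the barrier in electronic energy above the separated molecules at B3LYP-D3(BJ)/def2-SVP in the gas phase for the difluoromethyl member, 16.1 kcal/mol, is higher than that for the fluoro member, 13.8 kcal/mol.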